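`CCC(=O)c1cc[c:4]([N:7]=[N+:2]=[N-:8])[n:1]c1`

Reading the drawing of the starting material: C4 carries the azide chain through N7, and N1, the ring nitrogen, is bonded directly to C4. The chain runs N7, N2, N8, with a formal positive charge on N2 and a formal negative charge on the terminal N8. N1 bears no substituent, and its other ring neighbour is a carbon bearing hydrogen. The other ring neighbour of C4 also bears hydrogen. The one further substituent is a propanoyl group, a ketone carbonyl with an ethyl tail, and its ring carbon lies three ring bonds from C4, at the position opposite. That same carbon is two ring bonds from N1, with one hydrogen-bearing ring carbon between them. The ring itself is a pyridine: six atoms, one of them nitrogen. As a structure the reactant is `CCC(=O)c1ccc(N=[N+]=[N-])nc1`, and with labels `CCC(=O)c1cc[c:4]([N:7]=[N+:2]=[N-:8])[n:1]c1`.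

Now the reaction, `CCC(=O)c1cc[c:4]([N:7]=[N+:2]=[N-:8])[n:1]c1>>CCC(=O)c1cc[c:4]2[n:7][n:2][n:8][n:1]2c1`. One molecule goes in and one comes out, with the same atoms. N1-N8 forms, which ties the end of the azide chain back onto the ring nitrogen, and C4-N7 gains double-bond character. Nothing breaks as drawn. N1 ends up bonded to three atoms: C4, N8 and its ring carbon. The formal charges on N2 and N8 are gone from the drawn product.

The product, `CCC(=O)c1ccc2nnnn2c1`, with labels `CCC(=O)c1cc[c:4]2[n:7][n:2][n:8][n:1]2c1`, is bicyclic: a five-membered ring of four nitrogens and one carbon, fused to the six-membered ring. N7, N2 and N8 are now ring atoms, and N1 and C4 are the two atoms shared by both rings. The propanoyl group stays on its own carbon of the six-membered ring, opposite C4, with its carbonyl and ethyl tail as they were.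

For this reaction's class there is a card, counted over 53 reactions that we computed ourselves; as drawn, each is an azide-tetrazole ring closure, and each has a path that joins its two ends; all of them start from a 2-azidopyridine with a group at position 5. Energies are electronic energies at ωB97M-V/def2-TZVP//B3LYP-D3(BJ)/def2-SVP in the gas phase; a barrier counts from the minimum at the reactant end of the path. On the card the middle eight tenths of the barriers run from 19.9 kcal/mol to 20.5 kcal/mol, around a median of 20.2 kcal/mol. As an estimate for a member left out, the median of the others has a mean absolute error of 0.2 kcal/mol; for 100% of the members it lies within two kcal/mol. Made without this reaction, the estimate is 20.2 kcal/mol. Computed for this reaction itself, the barrier is 20.3 kcal/mol. Against the card's middle eight tenths this barrier lies inside the span. The estimate came out 0.1 kcal/mol too low, a miss about as large as the card's mean error of 0.2 kcal/mol. At the saddle point, for N1-N8 eight of ten of the card's reactions have 1.97 Å to 1.98 Å, the card estimates 1.98 Å, and the calculation gives 1.98 Å. As judged by how far its bonds have changed, the saddle point is early.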